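Start with the groups in `c1coc([N:2]=[C:10]=[N:5]c2ncco2)n1.[O:8]=[CH:6][OH:3]>>c1coc([NH:2]/[C:10](=[N:5]/c2ncco2)[O:8][CH:6]=[O:3])n1`: an oxazole ring sits on N2 and another oxazole ring on N5, each joined through the ring carbon that lies between the ring oxygen and the ring nitrogen, and C10 stands between N2 and N5 with a double bond drawn to each and nothing else on it. As drawn, from left to right, this step is an addition of a carboxylic acid to a carbodiimide over a ring of six, giving the O-acylisourea. The partner is formic acid: C6 carries a hydrogen of its own, a double bond to O8 and a single bond to O3, and O3 carries H3. The two nitrogens of the carbodiimide are drawn alike, with the same ring on each, and the drawing has N2 as the one that takes H3. Two bonds form and one breaks: N2-H3 forms, C10-O8 forms, and O3-H3 breaks, all in the same step. Note which oxygen does what: O8, the carbonyl oxygen of the acid, is the one that bonds to C10, and O3, the hydroxyl oxygen, gives up its hydrogen. As drawn, O8-C6 drops to a single bond, C6-O3 rises to a double bond, and N2-C10 drops to a single bond. In the product, C10 bears O8 as a new substituent, O8 carries the formyl group with O3 as its carbonyl oxygen, and N2 bears the former H3 beside its oxazole ring. Geometries from B3LYP-D3(BJ)/def2-SVP; on them electronic energies in the gas phase, barriers from the separated molecules. At B3LYP-D3(BJ)/def2-SVP this step's barrier is 6.0 kcal/mol, at B3LYP-D3(BJ)/def2-TZVP 12.0 kcal/mol: a move by +6.0 kcal/mol. In its class 53 steps are computed alike, median move +5.5 kcal/mol; the middle eight tenths reach from +5.0 kcal/mol to +6.2 kcal/mol: this step lies inside that span. Take the barrier at B3LYP-D3(BJ)/def2-SVP of a next step computed alike and add the median of its class; the barrier at B3LYP-D3(BJ)/def2-TZVP should lie within 0.7 kcal/mol of that: in the class itself that held for eight of ten or more of the steps. The bare distance between this step's two barriers is 6.0 kcal/mol; the sum comes to 11.5 kcal/mol with the median, 0.5 kcal/mol away: within the allowance. This step is not among the 53 steps counted.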